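`CN1[CH2:1][C:8](Cl)=[C:4](C)[CH2:6]1>>Cn1[cH:1][c:8](Cl)[c:4](C)[cH:6]1.[H][H]`

`CN1[CH2:1][C:8](c2ccc([N+](=O)[O-])cc2)=[C:4](C)[CH2:6]1>>Cn1[cH:1][c:8](-c2ccc([N+](=O)[O-])cc2)[c:4](C)[cH:6]1.[H][H]`

The two reactions drawn here belong to one class: read from left to right, each is a loss of dihydrogen from a five-membered ring (a 1,4-elimination across the ring).

Both the chloro member and the 4-nitrophenyl member start from the same five-membered ring: a nitrogen carrying a methyl group, then C1, C8, C4 and C6 in turn, with C6 closing back onto that nitrogen. C1 and C6 are methylene carbons, C8-C4 is the ring's double bond, and C4 carries a methyl group.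

The bond changes are the same in both. H1 comes off C1 and H6 comes off C6: H1-C1 and C6-H6 break, and the new bond H1-H6 forms. As the product is drawn, C8-C4 drops to a single bond, and C1-C8 and C4-C6 each rise to a double bond.

One group differs, the one on C8. In the chloro member it is a chlorine atom. In the 4-nitrophenyl member it is a benzene ring joined directly to C8, with a nitro group on the ring carbon opposite that join. C8 carries no hydrogen, and neither of the bonds that break touches it. It is next to C1, which gives up H1, and two bonds away from C6, which gives up H6. C8 also stands in C1-C8 and C8-C4.

Each reaction gives dihydrogen and a pyrrole that keeps the methyl group on nitrogen, the methyl group on C4 and its own group on C8.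

One set of geometries, from B3LYP-D3(BJ)/def2-SVP, serves both levels; either member's barrier starts from the reactant at its lowest located minimum; two barriers that lie 1.0 kcal/mol or less apart count as too close to call; every barrier below is an electronic energy in the gas phase.

For the chloro member the barrier at B3LYP-D3(BJ)/def2-SVP is 47.8 kcal/mol, for the 4-nitrophenyl member it is 45.3 kcal/mol; the gap is 2.5 kcal/mol, and the lower barrier is the 4-nitrophenyl member's.

At ωB97M-V/def2-TZVP, the chloro member has a barrier of 50.2 kcal/mol and the 4-nitrophenyl member one of 47.9 kcal/mol; the 4-nitrophenyl member's is the lower by 2.3 kcal/mol.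

Set against B3LYP-D3(BJ)/def2-SVP, ωB97M-V/def2-TZVP moves the chloro member's barrier by +2.4 kcal/mol and the 4-nitrophenyl member's by +2.6 kcal/mol; taken as the 4-nitrophenyl member's barrier less the chloro member's, the gap is -2.5 kcal/mol at B3LYP-D3(BJ)/def2-SVP and -2.3 kcal/mol at ωB97M-V/def2-TZVP, a move of 0.2 kcal/mol.

For the 213 pairs counted in this class, which 178 reactions make up, a barrier's move has a median size of 2.7 kcal/mol, a gap's move one of 0.1 kcal/mol, and eight of ten gaps move by no more than 0.3 kcal/mol; of the 60 pairs whose gap is called at B3LYP-D3(BJ)/def2-SVP, the order at ωB97M-V/def2-TZVP is the same in 56, the reverse in none and too close to call in 4; the count takes in this pair too.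

Should a further pair of this class come up, carry the gap over from B3LYP-D3(BJ)/def2-SVP to ωB97M-V/def2-TZVP unchanged and allow 0.3 kcal/mol, which covers eight cases of ten; a barrier by itself moves by 2.7 kcal/mol in the median, at least twice as far as a gap (0.1 kcal/mol); these numbers leave aside how near either level comes to the truth.

For this pair the gap's move is 0.2 kcal/mol: within the 0.3 kcal/mol that covers eight cases of ten; the pair's order holds: the 4-nitrophenyl member has the lower barrier at B3LYP-D3(BJ)/def2-SVP and at ωB97M-V/def2-TZVP.

How often such an estimate holds was counted on some computed cases of the class; for further cases it may hold less often.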